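`CC(=O)[N-:3]/[N+:8](C)=[N:9]/C.Cl[C:5]#[CH:2]`

Five atoms make up the ring in which the bonds of this step change: N3, N8 and N9 of the one partner, C5 and C2 of the other. The reaction as drawn is `CC(=O)[N-:3]/[N+:8](C)=[N:9]/C.Cl[C:5]#[CH:2]>>CC(=O)[N:3]1[N:8](C)[N:9](C)[C:5](Cl)=[CH:2]1`. As drawn, from left to right, this step is a 1,3-dipolar cycloaddition of an azimine to an alkyne.

In the azimine, N3 carries the acetyl group and a formal negative charge, N8 carries a methyl group and a formal positive charge, and N9, doubly bonded to N8, carries the second methyl group. In the alkyne, C5 carries the chlorine and C2 the hydrogen. Two bonds form, N9-C5 and N3-C2. The new bond from N9 goes to the carbon that bears chlorine, and the new bond from N3 goes to the carbon that bears hydrogen. In the same step, N9-N8 drops to a single bond. C5-C2 is drawn triple in the alkyne and double in the product. The product as drawn is a five-membered ring of three nitrogens and two carbons, with an acetyl group on one nitrogen, a methyl group on each of the other two, and no formal charges.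

The path itself comes next, and its terms need fixing. By bond order is meant the Wiberg bond order in the IAO basis, by charge the IAO charge. Barriers are counted from the complex of the two partners; unless something else is named they are given in electronic energy, in the gas phase, at B3LYP-D3(BJ)/def2-SVP.

The atoms to look at are N9 with C5 and N3 with C2: at 3% of the stretch of the path in which the bonds change the electronic energy at B3LYP-D3(BJ)/def2-SVP in the gas phase is 5.6 kcal/mol above the complex of the two partners, with N9-C5 at 2.61 Å (bond order 0.06), N3-C2 at 2.56 Å (0.07). Where does the transition state lie? The transition state lies at 38% of the stretch of the path in which the bonds change. How high does it stand? For this saddle point the calculation finds an 11.8 kcal/mol barrier in electronic energy above the complex of the two partners at B3LYP-D3(BJ)/def2-SVP in the gas phase, and beside it stands a 15.4 kcal/mol barrier in electronic energy above the complex of the two partners at ωB97M-V/def2-TZVP//B3LYP-D3(BJ)/def2-SVP in the gas phase. How far have the bond changes come there? Judged by how far the bond changes have come at the transition state, 27% on average (under 40% early, over 60% late), the transition state is early; the per cent of the stretch says where it lies on the way, which is another measure. Along the path the bonds change in one stage.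

Beyond the transition state the atoms to look at are again N9 with C5 and N3 with C2: at 98% of the stretch of the path in which the bonds change the electronic energy at B3LYP-D3(BJ)/def2-SVP in the gas phase is 40.4 kcal/mol below the complex of the two partners, with N9-C5 at 1.46 Å (bond order 1.06), N3-C2 at 1.58 Å (0.92). The point at 98% of that stretch is not the path's end: its energy stands 22.7 kcal/mol above the minimum at the product end of the path. For the step as a whole, the calculation gives a reaction energy of -63.1 kcal/mol in electronic energy between the minima at the two ends of the path at B3LYP-D3(BJ)/def2-SVP in the gas phase.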